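Student: In `C[n:7]1[n:1][n:9][c:3](-c2ccccc2C(F)F)[n:8]1>>C[N-:7][N+:8]#[C:3]c1ccccc1C(F)F.[N:1]#[N:9]`, which bonds have to be made and which have to be broken?

Tutor: Two bonds have to break, C3-N9 and N7-N1, and the drawing shows no bond forming between atoms that were apart. The step drawn here, read from left to right, is a loss of dinitrogen from a 2-substituted tetrazole to a nitrile imine. Let us read the left side atom by atom. The reactant `C[n:7]1[n:1][n:9][c:3](-c2ccccc2C(F)F)[n:8]1` holds a five-membered ring of four nitrogens and one carbon. Starting from the nitrogen that bears the methyl group, the ring runs N7, N1, N9, C3, N8, and N8 is bonded back to N7. C3 carries a benzene ring, and that benzene ring has a difluoromethyl group on the carbon next to the one bonded to C3. On the left, C3 has two nitrogen neighbours, N8 and N9, and N7 has three partners: the methyl carbon, N1 and N8.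

The right side holds two molecules. One is dinitrogen, `[N:1]#[N:9]`, built from N1 and N9, and N1-N9 is drawn there as a triple bond. The other is `C[N-:7][N+:8]#[C:3]c1ccccc1C(F)F`, an open chain with no five-membered ring. In it, N8 stands between N7 and C3, and C3-N8 is drawn as a triple bond. N8 is now the one nitrogen partner of C3. N7 has two partners, the methyl carbon and N8, and bears a formal negative charge. N8 bears a formal positive charge, and the molecule as a whole is neutral.

The energies are electronic, in the gas phase; each reaction energy is taken between the separate, relaxed molecules of the two sides; the two levels differ in how the energy is computed, not in the structures: the geometries are those of B3LYP-D3(BJ)/def2-SVP. This step's reaction energy reads 26.1 kcal/mol at B3LYP-D3(BJ)/def2-SVP and 18.2 kcal/mol at B3LYP-D3(BJ)/def2-TZVP, a shift of -7.9 kcal/mol. Over 274 counted steps of this class, the same change of level shifts the reaction energy by -7.1 kcal/mol in the median, by -7.6 kcal/mol to -6.4 kcal/mol in eight of ten; among those counted, this step lies under that span. For a further step of this class, take 7.1 kcal/mol off the value at B3LYP-D3(BJ)/def2-SVP, and the result estimates that step's reaction energy at B3LYP-D3(BJ)/def2-TZVP; 0.7 kcal/mol is the margin (how far that span reaches from its median); what the margin covers is the shift's spread among the counted steps, not the error of either level. Applied to this step, the rule turns 26.1 kcal/mol into 19.0 kcal/mol (less 7.1 kcal/mol); at B3LYP-D3(BJ)/def2-TZVP the calculation gives 18.2 kcal/mol; the difference, 0.8 kcal/mol, is outside the margin.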